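Look at what the two paths have in common before you look at how they part. Both start from the same two molecules, `C1CC1[N+:5](=[CH2:2])[O-:9]` and `C[C:3](C)=[CH2:1]`. In the molecule with the cyclopropyl ring, N5 carries a formal positive charge and that ring; it is joined to O9, which has a formal negative charge, and by a double bond to the methylene carbon C2. In the other molecule, a double bond joins the methylene end C1 to C3, and C3 carries two methyl groups. What must happen? C2 and O9 each take up a new bond to one carbon of that double bond, and a ring of five atoms closes. On either route C2-N5 drops to a single bond, and C1-C3 does too.

So where is the fork? It lies in which partner each carbon of the double bond finds. Put the substituted carbon C3 on oxygen and you have `C1CC1[N+:5](=[CH2:2])[O-:9].C[C:3](C)=[CH2:1]>>C[C:3]1(C)[O:9][N:5](C2CC2)[CH2:2][CH2:1]1`: C2-C1 forms, O9-C3 forms, and the product is `C[C:3]1(C)[CH2:1][CH2:2][N:5](C2CC2)[O:9]1`, its ring running through O9, N5, C2, C1 and C3. Put C3 on carbon and you have `C1CC1[N+:5](=[CH2:2])[O-:9].C[C:3](C)=[CH2:1]>>C[C:3]1(C)[CH2:2][N:5](C2CC2)[O:9][CH2:1]1`: now C2-C3 forms, O9-C1 forms, and the product is `C[C:3]1(C)[CH2:1][O:9][N:5](C2CC2)[CH2:2]1`, its ring running through O9, N5, C2, C3 and C1. In both products N5 still bears the cyclopropyl ring and C3 its two methyl groups.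

Three questions are open, then. How far have the new bonds come at each transition state? How high is each barrier? And what sets the two transition states apart?

Before you answer, fix the scale: by bond order is meant the Wiberg bond order in the IAO basis, at B3LYP-D3(BJ)/def2-SVP. Begin with the substituted carbon at oxygen path. Its saddle point shows lengths of 2.18 Å for C2-C1 and 2.18 Å for O9-C3 at the transition state of the substituted carbon at oxygen path. How far have those two bonds come? C2-C1 has made 40% of its change in bond order, and O9-C3 has made 32% of its change in bond order.

Now take the substituted carbon at carbon path. Here the optimised structure has lengths of 2.11 Å for C2-C3 and 2.13 Å for O9-C1 at the transition state of the substituted carbon at carbon path. And the progress of this pair? C2-C3 has made 45% of its change in bond order, and O9-C1 has made 38% of its change in bond order.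

Now you need energies. Unless something else is named, barriers are counted from the separated molecules and given in electronic energy, in the gas phase, at ωB97M-V/def2-TZVP//B3LYP-D3(BJ)/def2-SVP. How high are the two barriers? From the substituted carbon at carbon path to the substituted carbon at oxygen path the barrier in electronic energy above the separated molecules at ωB97M-V/def2-TZVP//B3LYP-D3(BJ)/def2-SVP in the gas phase goes down by 1.9 kcal/mol, from 17.9 kcal/mol to 16.0 kcal/mol. And the verdict of the calculation? The substituted carbon at oxygen path is favoured over the substituted carbon at carbon path, of the paths computed.

What sets the two transition states apart? Ask where each one stands along its path: the transition state of the substituted carbon at oxygen path is early, and the transition state of the substituted carbon at carbon path is central. What about the two products you met at the start? The reaction energy in electronic energy between the separate, relaxed molecules of the two sides at ωB97M-V/def2-TZVP//B3LYP-D3(BJ)/def2-SVP in the gas phase on the substituted carbon at carbon path, -31.5 kcal/mol, is higher than that on the substituted carbon at oxygen path, -37.4 kcal/mol. One last question: what does the level of the geometries give for this pair of barriers? The barrier in electronic energy above the separated molecules at B3LYP-D3(BJ)/def2-SVP in the gas phase on the substituted carbon at oxygen path, 11.2 kcal/mol, is lower than that on the substituted carbon at carbon path, 12.7 kcal/mol.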